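`C1CC1[N+:8](=[CH2:6])[O-:1].CN(C)[CH:5]=[CH2:9]`

As drawn, one molecule carries a methylene end, C6, doubly bonded to the positively charged N8; the same nitrogen bears a cyclopropyl group and the negatively charged O1. In the other molecule, C5 bears the dimethylamino group and is doubly bonded to the methylene end C9. Read from left to right, the reaction is `C1CC1[N+:8](=[CH2:6])[O-:1].CN(C)[CH:5]=[CH2:9]>>CN(C)[C@@H:5]1[CH2:6][N:8](C2CC2)[O:1][CH2:9]1`. As drawn, from left to right, this step is a 1,3-dipolar cycloaddition of a nitrone to an alkene. The drawing shows C6-C5 and O1-C9 as new bonds, and a ring of five atoms closes through C5, C6, N8, O1 and C9. C6-N8 and C5-C9 each drop to a single bond.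

From the structures one would expect the dimethylamino group to push electron density onto C9. The forecaster judged C6 to be the electrophilic end of the dipole and O1 the nucleophilic end. It reasoned that joining C6 to the amino-bearing C5 would run against the strongest frontier-orbital match and would raise the barrier. Yet the forecaster expected the step to stay accessible, since the alkene should be strongly electron-rich and the unsubstituted C6 should be open. The forecaster expected the reaction to be exothermic, because two pi bonds would give way to two sigma bonds and a five-membered ring would close; it thought the lost conjugation of the amino group would temper this slightly.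

How high the barrier stands is the next question. Here the level is ωB97M-V/def2-TZVP//B3LYP-D3(BJ)/def2-SVP in the gas phase, energies are told in electronic energy and a barrier is measured from the separated molecules, save where something else is named. The saddle point is exo, and its reacting atoms form a ring of five. The calculation finds a 23.5 kcal/mol barrier at ωB97M-V/def2-TZVP//B3LYP-D3(BJ)/def2-SVP in the gas phase, in electronic energy, above the separated molecules. The blind forecast of 14.0 kcal/mol for the barrier in electronic energy above the separated molecules at ωB97M-V/def2-TZVP//B3LYP-D3(BJ)/def2-SVP in the gas phase came out 9.5 kcal/mol too low.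

Beside that value, with the saddle point and the minima on both sides kept as optimised at B3LYP-D3(BJ)/def2-SVP, the barrier in electronic energy above the separated molecules in the gas phase comes to 19.8 kcal/mol at B3LYP-D3(BJ)/def2-SVP, 22.7 kcal/mol at M06-2X/6-311+G(d,p), 20.0 kcal/mol at M06-2X/6-31G(d), 25.3 kcal/mol at ωB97X-D/def2-TZVP and 23.5 kcal/mol at ωB97M-V/def2-TZVP. Each shift can be taken in turn. Set against B3LYP-D3(BJ)/def2-SVP, M06-2X/6-31G(d)//B3LYP-D3(BJ)/def2-SVP moves the barrier, counted from the separated molecules, by 0.2 kcal/mol: the two values count as about the same; both barriers are in electronic energy in the gas phase. Set against B3LYP-D3(BJ)/def2-SVP, M06-2X/6-311+G(d,p)//B3LYP-D3(BJ)/def2-SVP raises the barrier, counted from the separated molecules, by 2.9 kcal/mol; both barriers are in electronic energy in the gas phase. For the remaining level, set against B3LYP-D3(BJ)/def2-SVP, ωB97X-D/def2-TZVP//B3LYP-D3(BJ)/def2-SVP raises the barrier, counted from the separated molecules, by 5.5 kcal/mol; both barriers are in electronic energy in the gas phase.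

Continuum solvent comes last, with two solvents and two models of each. At B3LYP-D3(BJ)/def2-SVP, in electronic energy, a conductor-like polarizable continuum model of acetonitrile in place of the gas phase raises the barrier, counted from the separated molecules, by 2.9 kcal/mol, while at B3LYP-D3(BJ)/def2-SVP, in electronic energy, the SMD (solvation model based on density) continuum model of acetonitrile in place of the gas phase raises the barrier, counted from the separated molecules, by 2.8 kcal/mol. The other solvent enters through the same two models: at B3LYP-D3(BJ)/def2-SVP, in electronic energy, a conductor-like polarizable continuum model of toluene in place of the gas phase raises the barrier, counted from the separated molecules, by 1.6 kcal/mol, and at B3LYP-D3(BJ)/def2-SVP, in electronic energy, the SMD (solvation model based on density) continuum model of toluene in place of the gas phase raises the barrier, counted from the separated molecules, by 1.8 kcal/mol.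

The step ends with a reaction energy of -21.5 kcal/mol at ωB97M-V/def2-TZVP//B3LYP-D3(BJ)/def2-SVP in the gas phase, in electronic energy, between the minima at the two ends of the path. The path also shows a reaction energy of -14.3 kcal/mol at B3LYP-D3(BJ)/def2-SVP in the gas phase, in electronic energy, between the minima at the two ends of the path. The calculation adds a reaction energy of -27.2 kcal/mol at ωB97M-V/def2-TZVP//B3LYP-D3(BJ)/def2-SVP in the gas phase, in electronic energy, between the separate, relaxed molecules of the two sides. The blind forecast of -28.0 kcal/mol for the reaction energy in electronic energy between the separate, relaxed molecules of the two sides at ωB97M-V/def2-TZVP//B3LYP-D3(BJ)/def2-SVP in the gas phase came out 0.8 kcal/mol too low, which counts as a hit.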